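Which groups sit on the reacting atoms? The ring of `CO[C:1]1=[CH:3][C@H:9](C)[C:8](=O)[O:5][CH2:4]1` has six atoms. A methoxy group sits on C1, which is doubly bonded to C3. A methyl group sits on C9, next to the carbonyl carbon C8. O5 links C8 to the methylene carbon C4.

What happens to this ring? The step as drawn is `CO[C:1]1=[CH:3][C@H:9](C)[C:8](=O)[O:5][CH2:4]1>>CO[C:1](/[CH:3]=[CH:9]\C)=[CH2:4].O=[C:8]=[O:5]`. C9-C8 breaks and C4-O5 breaks. C9-C3, C1-C4 and O5-C8 each rise to a double bond, and C3-C1 drops to a single bond. As drawn, from left to right, this step is a retro-hetero-Diels-Alder loss of carbon dioxide from a 3,6-dihydro-2-pyranone to a diene.

What would the substituents do? The forecaster reasoned that the methoxy group on C1 would feed density into the new double bond and lower the barrier. The methyl group on C9 should help slightly as well. The forecaster expected a barrier below that of a comparable hydrocarbon reaction. It reasoned that the strong double bonds of carbon dioxide and the conjugated diene would outweigh the sigma bonds lost. It expected the step to be moderately downhill because an ester carbonyl and a carbon-oxygen single bond would be given up.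

How high is the saddle point? Throughout this text, energies are given in electronic energy at ωB97M-V/def2-TZVP//B3LYP-D3(BJ)/def2-SVP in the gas phase, unless something else is named, and a barrier is counted from the reactant at its lowest located minimum. The calculation gives a barrier in electronic energy above the reactant at its lowest located minimum at ωB97M-V/def2-TZVP//B3LYP-D3(BJ)/def2-SVP in the gas phase that comes to 55.8 kcal/mol. The blind forecast of 32.0 kcal/mol for the barrier in electronic energy above the reactant at its lowest located minimum at ωB97M-V/def2-TZVP//B3LYP-D3(BJ)/def2-SVP in the gas phase lies 23.8 kcal/mol under the calculated value.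

What do the other kinds of energy make of this saddle point? Every molecule keeps some vibrational energy even at absolute zero, and that energy is its zero-point energy. With this term included, the step has a barrier in electronic energy with zero-point energy above the reactant at its lowest located minimum at ωB97M-V/def2-TZVP//B3LYP-D3(BJ)/def2-SVP in the gas phase that comes to 53.0 kcal/mol. Next in line stands a barrier in enthalpy above the reactant at its lowest located minimum at ωB97M-V/def2-TZVP//B3LYP-D3(BJ)/def2-SVP in the gas phase that comes to 53.2 kcal/mol. Then comes a barrier in free energy (harmonic, 1 atm) above the reactant at its lowest located minimum at ωB97M-V/def2-TZVP//B3LYP-D3(BJ)/def2-SVP in the gas phase that comes to 53.2 kcal/mol. The treatment of low modes brings a barrier in free energy (low modes after Grimme, 1 atm) above the reactant at its lowest located minimum at ωB97M-V/def2-TZVP//B3LYP-D3(BJ)/def2-SVP in the gas phase that comes to 53.0 kcal/mol.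

And the standard state? The step shows a barrier in free energy (harmonic, 1 M) above the reactant at its lowest located minimum at ωB97M-V/def2-TZVP//B3LYP-D3(BJ)/def2-SVP in the gas phase that comes to 53.2 kcal/mol, beside a barrier in free energy (low modes after Grimme, 1 M) above the reactant at its lowest located minimum at ωB97M-V/def2-TZVP//B3LYP-D3(BJ)/def2-SVP in the gas phase that comes to 53.0 kcal/mol.

Where else can the count begin? The minimum at the reactant end of the path is a starting point of its own. For this start the step has a barrier in electronic energy above the minimum at the reactant end of the path at ωB97M-V/def2-TZVP//B3LYP-D3(BJ)/def2-SVP in the gas phase that comes to 50.8 kcal/mol.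

Where does the step lead? The path ends with a reaction energy of -7.6 kcal/mol in electronic energy between the minima at the two ends of the path at B3LYP-D3(BJ)/def2-SVP in the gas phase. The same two minima give a reaction energy of -6.8 kcal/mol in electronic energy between the minima at the two ends of the path at ωB97M-V/def2-TZVP//B3LYP-D3(BJ)/def2-SVP in the gas phase. Beside these stands a reaction energy of 1.5 kcal/mol in electronic energy between the separate, relaxed molecules of the two sides at ωB97M-V/def2-TZVP//B3LYP-D3(BJ)/def2-SVP in the gas phase. The blind forecast of -12.0 kcal/mol for the reaction energy in electronic energy between the separate, relaxed molecules of the two sides at ωB97M-V/def2-TZVP//B3LYP-D3(BJ)/def2-SVP in the gas phase lies 13.5 kcal/mol under the calculated value.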